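`Fc1ccccc1[C:1]([CH:7]=[CH2:2])=[N+:8]=[N-:9]`

C1 is the carbon to watch: it carries the diazo unit, bonded through N8, with N9 at the outer end of that unit. Its other two substituents are an ortho-fluorophenyl group and a vinyl group. C7 is the vinyl carbon bonded to C1 and has one hydrogen, while C2 is the methylene end of the vinyl group and has two. The fluorine stands on the aryl ring carbon adjacent to the one bonded to C1, and neither that ring nor its fluorine carries a label. As drawn, the step is `Fc1ccccc1[C:1]([CH:7]=[CH2:2])=[N+:8]=[N-:9]>>Fc1ccccc1[C:1]1=[CH:7][CH2:2][N:9]=[N:8]1`. The step drawn here, read from left to right, is a 1,5-electrocyclisation of a vinyldiazo compound to a 3H-pyrazole.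

The reactant is a single open-chain molecule, and its five labelled heavy atoms run in the order N9, N8, C1, C7, C2. The two ends of that chain, N9 and C2, are unbonded. N8 bears a formal positive charge and N9 a formal negative charge.

The one bond that forms is C2-N9, which joins the two ends of the chain. C2-C7 drops to a single bond. C7-C1 rises to a double bond, and C1-N8 drops to a single bond. N8-N9 is drawn as a double bond on both sides of the arrow. No drawn bond breaks, and no hydrogen changes its carbon. The aryl group stays on C1, and its fluorine stays on the aryl ring.

The product is a neutral molecule with a new five-membered ring of three carbons and two nitrogens. In that ring, C2 is a saturated methylene between C7 and N9, and N9 bears no hydrogen and no formal charge.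

Electronic energies in the gas phase, barriers from the reactant at its lowest located minimum; both levels on geometries from B3LYP-D3(BJ)/def2-SVP. From B3LYP-D3(BJ)/def2-SVP to B3LYP-D3(BJ)/def2-TZVP this step's barrier goes from 22.6 kcal/mol to 23.1 kcal/mol: by +0.5 kcal/mol. For that change the class's median is 0.0 kcal/mol over 54 steps computed alike; eight of ten lie between -0.8 kcal/mol and +0.2 kcal/mol; this step lies over the upper end of that span. The class's median move, 0.0 kcal/mol, is small: what counts on a next step of this class computed alike is the allowance: the barrier at B3LYP-D3(BJ)/def2-SVP with the median added came within 0.8 kcal/mol of the barrier at B3LYP-D3(BJ)/def2-TZVP in eight of ten or more of these steps. Tried on this step: 22.6 kcal/mol expected, 23.1 kcal/mol found at B3LYP-D3(BJ)/def2-TZVP: off by 0.5 kcal/mol, inside the allowance.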